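`C=C/[C:3](C(=O)OCC)=[CH:4]\[CH:7]=[CH:5]/[CH3:9]`

Look at C3 in the reactant and you see an ester group, a vinyl group and a double bond to C4. From C4 the chain runs on through C7 and C5 to C9, a methyl end that carries H9. Here is the step as drawn: `C=C/[C:3](C(=O)OCC)=[CH:4]\[CH:7]=[CH:5]/[CH3:9]>>C=C[C@@H:3](C(=O)OCC)/[CH:4]=[CH:7]\[CH:5]=[CH2:9]`.

As drawn, from left to right, this step is a [1,5]-sigmatropic hydrogen shift.

What changes in the drawing? The H9-C9 bond breaks and the H9-C3 bond forms. C9-C5 rises to a double bond, C7-C4 rises to a double bond, C5-C7 drops to a single bond and C4-C3 drops to a single bond. C3 ends with the former H9, the ester group, the vinyl group and C4 as its four neighbours.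

How high should the climb be? The forecaster expected a slow step because the chain would have to bend and the C9-H9 bond would have to stretch. It reasoned, mistakenly, that the ester group should make C3 a somewhat better hydride acceptor; a conjugated ester makes the far carbon of the double bond, here C4, the electrophilic one. It also reasoned that the vinyl group should stabilise the delocalised transition state. On that reasoning, those effects should lower the barrier of a bare diene. The fully substituted C3 and the pull of the methyl group into the cycle should offset part of that.

And the energy of the product? The forecaster argued that the step should be unfavourable. It reasoned that the ester and vinyl groups would lose their conjugation with the chain and that an internal trisubstituted alkene would give way to a terminal one. It expected the change at the formerly planar C3 to temper that cost. The forecaster concluded that the product should lie above the reactant.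

So what does the calculation give you? The level is ωB97M-V/def2-TZVP//B3LYP-D3(BJ)/def2-SVP in the gas phase, the energies are given in electronic energy and a barrier is counted from the reactant at its lowest located minimum, unless something else is named. This saddle point carries a 40.1 kcal/mol barrier at ωB97M-V/def2-TZVP//B3LYP-D3(BJ)/def2-SVP in the gas phase, in electronic energy, above the reactant at its lowest located minimum. Concerning the height of the saddle point, the blind forecast of 38.0 kcal/mol for the barrier in electronic energy above the reactant at its lowest located minimum at ωB97M-V/def2-TZVP//B3LYP-D3(BJ)/def2-SVP in the gas phase lies 2.1 kcal/mol under the calculated value.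

How does the same saddle point look at other levels? On the geometries optimised at B3LYP-D3(BJ)/def2-SVP, the saddle point's and those of the minima on both sides, the barrier in electronic energy above the reactant at its lowest located minimum in the gas phase comes to 39.7 kcal/mol at B3LYP-D3(BJ)/def2-SVP, 43.8 kcal/mol at B3LYP/6-31G(d), 40.8 kcal/mol at M06-2X/def2-TZVP, 40.4 kcal/mol at ωB97X-D/def2-TZVP and 40.1 kcal/mol at ωB97M-V/def2-TZVP. Now set each against the level of the geometry. In electronic energy in the gas phase, the change from B3LYP-D3(BJ)/def2-SVP to B3LYP/6-31G(d)//B3LYP-D3(BJ)/def2-SVP raises the barrier, counted from the reactant at its lowest located minimum, by 4.1 kcal/mol. Next, in electronic energy in the gas phase, the change from B3LYP-D3(BJ)/def2-SVP to M06-2X/def2-TZVP//B3LYP-D3(BJ)/def2-SVP raises the barrier, counted from the reactant at its lowest located minimum, by 1.1 kcal/mol. Third, in electronic energy in the gas phase, the change from B3LYP-D3(BJ)/def2-SVP to ωB97X-D/def2-TZVP//B3LYP-D3(BJ)/def2-SVP moves the barrier, counted from the reactant at its lowest located minimum, by 0.7 kcal/mol: the two values count as about the same.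

What about a solvent around the molecule? At B3LYP-D3(BJ)/def2-SVP, in electronic energy, a conductor-like polarizable continuum model of acetonitrile in place of the gas phase moves the barrier, counted from the reactant at its lowest located minimum, by 0.3 kcal/mol: the two values count as about the same. Next, at B3LYP-D3(BJ)/def2-SVP, in electronic energy, the SMD (solvation model based on density) continuum model of acetonitrile in place of the gas phase moves the barrier, counted from the reactant at its lowest located minimum, by 0.6 kcal/mol: the two values count as about the same. Then, at B3LYP-D3(BJ)/def2-SVP, in electronic energy, a conductor-like polarizable continuum model of toluene in place of the gas phase moves the barrier, counted from the reactant at its lowest located minimum, by 0.1 kcal/mol: the two values count as about the same. Finally, at B3LYP-D3(BJ)/def2-SVP, in electronic energy, the SMD (solvation model based on density) continuum model of toluene in place of the gas phase moves the barrier, counted from the reactant at its lowest located minimum, by 0.3 kcal/mol: the two values count as about the same.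

Where does the step lead you? The step has a reaction energy of 4.6 kcal/mol at ωB97M-V/def2-TZVP//B3LYP-D3(BJ)/def2-SVP in the gas phase, in electronic energy, between the minima at the two ends of the path. The path shows a reaction energy of 8.1 kcal/mol at B3LYP-D3(BJ)/def2-SVP in the gas phase, in electronic energy, between the minima at the two ends of the path. The calculation gives a reaction energy of 5.4 kcal/mol at ωB97M-V/def2-TZVP//B3LYP-D3(BJ)/def2-SVP in the gas phase, in electronic energy, between the reactant and the product, each at its lowest located minimum. The blind forecast of 7.0 kcal/mol for the reaction energy in electronic energy between the reactant and the product, each at its lowest located minimum at ωB97M-V/def2-TZVP//B3LYP-D3(BJ)/def2-SVP in the gas phase lies 1.6 kcal/mol over the calculated value and counts as a hit.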